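On the carbon at the centre of the reactant stand a methyl group, a doubly bonded sulfur and a singly bonded oxygen, and that oxygen carries a benzene ring: `C[C:8](=[S:7])[O:4][c:1]1cccc(-c2cccc(F)c2)c1>>C[C:8]([S:7][c:1]1cccc(-c2cccc(F)c2)c1)=[O:4]`. The step drawn here, read from left to right, is a 1,3 shift of an aryl group from oxygen to sulfur in O-aryl thiono compounds. The reactant, `C[C:8](=[S:7])[O:4][c:1]1cccc(-c2cccc(F)c2)c1`, is a thiono ester of acetic acid, with C8 as its thiocarbonyl carbon, S7 as the terminal sulfur on C8, and O4 as the bridge between C8 and the ring. The ring carbon C1 bears O4, and each ring neighbour of C1 carries a hydrogen. A second benzene ring is attached at a position meta to C1, and this second ring has a fluorine meta to the bond between the two rings. Along the chain of C1, O4, C8 and S7, the ring carbon stands three bonds from the sulfur. The C1-O4 bond breaks and the C1-S7 bond forms. The O4-C8 bond rises to a double bond, and the C8-S7 bond drops to a single bond. The product, `C[C:8](=[O:4])[S:7][c:1]1cccc(-c2cccc(F)c2)c1`, is a thiol ester: S7 is now the bridge to the ring, and O4 is now a terminal carbonyl oxygen on C8. Reactant and product are uncharged isomers. Counted from the reactant at its lowest located minimum: electronic energies, gas phase, geometries from B3LYP-D3(BJ)/def2-SVP throughout. At B3LYP-D3(BJ)/def2-SVP this step's barrier is 42.0 kcal/mol, at B3LYP-D3(BJ)/def2-TZVP 39.7 kcal/mol: a move by -2.3 kcal/mol. Its class, 253 steps computed alike, has a median of -2.3 kcal/mol for that change, with eight of ten from -2.5 kcal/mol to -1.9 kcal/mol: this step lies inside that span. For a next step of this class computed alike, add the class's median to its barrier at B3LYP-D3(BJ)/def2-SVP and allow 0.4 kcal/mol either way for the barrier at B3LYP-D3(BJ)/def2-TZVP: in eight of ten cases or more a counted step stayed within the allowance. Before anything is added, this step's two barriers stand 2.3 kcal/mol apart; once the median is added the distance is 0.0 kcal/mol (the sum: 39.7 kcal/mol): within the allowance. This step is one of the 253 steps counted.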